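`C=CC[N:5]=[N+:3]=[N-:6].C[C:9](C=O)=[CH2:1]`

Ring of five reacting atoms: N5, N3, N6, C9 and C1, in `C=CC[N:5]=[N+:3]=[N-:6].C[C:9](C=O)=[CH2:1]>>C=CC[N:5]1[N:3]=[N:6][C@:9](C)(C=O)[CH2:1]1`. As drawn, from left to right, this step is a 1,3-dipolar cycloaddition of an azide to an alkene. Two bonds form, N5-C1 and N6-C9. N5-N3 drops to a single bond. C1-C9 drops to a single bond. C9 carries the methyl group and the formyl group, C1 is the methylene end, and N5 carries the allyl group. Shape note: in the transition state, the formyl group is s-cis to the reacting C1-C9 double bond.

How high is the barrier of this saddle point? Which kind of energy does that number belong to, and where does the count start?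

Convention for these notes: what follows is electronic energy at ωB97M-V/def2-TZVP on geometries from B3LYP-D3(BJ)/def2-SVP in the gas phase, with each barrier counted from the separated molecules, wherever nothing else is named. The saddle point sits at a barrier of 17.7 kcal/mol above the separated molecules, in electronic energy at ωB97M-V/def2-TZVP//B3LYP-D3(BJ)/def2-SVP in the gas phase.

Now the kinds of energy, one at a time, with the count still starting from the separated molecules. Zero-point energy is the vibrational energy that a molecule keeps even in its lowest state. With that term the calculation has a barrier of 18.9 kcal/mol above the separated molecules, in electronic energy with zero-point energy at ωB97M-V/def2-TZVP//B3LYP-D3(BJ)/def2-SVP in the gas phase. Enthalpy comes next, at a barrier of 18.2 kcal/mol above the separated molecules, in enthalpy at ωB97M-V/def2-TZVP//B3LYP-D3(BJ)/def2-SVP in the gas phase. Then free energy: a barrier of 32.3 kcal/mol above the separated molecules, in free energy (harmonic, 1 atm) at ωB97M-V/def2-TZVP//B3LYP-D3(BJ)/def2-SVP in the gas phase. As a separate note, going from electronic energy to free energy (harmonic, 1 atm) at B3LYP-D3(BJ)/def2-SVP in the gas phase raises the barrier, counted from the separated molecules, by 14.6 kcal/mol. Treating the low modes after Grimme gives a barrier of 32.4 kcal/mol above the separated molecules, in free energy (low modes after Grimme, 1 atm) at ωB97M-V/def2-TZVP//B3LYP-D3(BJ)/def2-SVP in the gas phase.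

Now the standard state. The harmonic treatment gives a barrier of 30.4 kcal/mol above the separated molecules, in free energy (harmonic, 1 M) at ωB97M-V/def2-TZVP//B3LYP-D3(BJ)/def2-SVP in the gas phase. The Grimme treatment gives a barrier of 30.5 kcal/mol above the separated molecules, in free energy (low modes after Grimme, 1 M) at ωB97M-V/def2-TZVP//B3LYP-D3(BJ)/def2-SVP in the gas phase.

Next, the starting point: where else can the count begin? The saddle point sits at a barrier of 18.7 kcal/mol above the complex of the two partners, in electronic energy at ωB97M-V/def2-TZVP//B3LYP-D3(BJ)/def2-SVP in the gas phase. The free-energy counterpart is a barrier of 22.5 kcal/mol above the complex of the two partners, in free energy (harmonic, 1 atm) at ωB97M-V/def2-TZVP//B3LYP-D3(BJ)/def2-SVP in the gas phase. With the low modes after Grimme, the calculation has a barrier of 21.0 kcal/mol above the complex of the two partners, in free energy (low modes after Grimme, 1 atm) at ωB97M-V/def2-TZVP//B3LYP-D3(BJ)/def2-SVP in the gas phase.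

How far apart do the two zeros lie? Counted from the complex of the two partners the barrier in electronic energy at B3LYP-D3(BJ)/def2-SVP in the gas phase is 4.0 kcal/mol higher than counted from the separated molecules. The depth of the complex is no sharp number here: in a double-zeta basis close partners borrow each other's basis functions, and that lowers both the complex and the transition state by a few kcal/mol against the separated molecules.

Where does the step lead? It leads to `C=CCN1C[C@@](C)(C=O)N=N1`. The path closes with a -26.7 kcal/mol reaction energy between the minima at the two ends of the path, in electronic energy at ωB97M-V/def2-TZVP//B3LYP-D3(BJ)/def2-SVP in the gas phase. A second value is a -21.7 kcal/mol reaction energy between the minima at the two ends of the path, in electronic energy at B3LYP-D3(BJ)/def2-SVP in the gas phase.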